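The first look goes to the two structures: `COc1ccc([C:4](=[CH2:1])[CH2:9][O:3][C:6](SC)=[S:7])cc1>>COc1ccc([C:4]([CH2:1][S:7][C:6](SC)=[O:3])=[CH2:9])cc1`. The forecaster reasoned that the driving force should be strong, since a thiocarbonyl group would give way to a far more stable carbonyl group. As drawn, from left to right, this step is a concerted [3,3] rearrangement of an O-allylic thiono compound to the S-allylic thiolo compound.

What can be read from the drawing alone? On the left, C4 carries the para-methoxyphenyl group, a double bond to C1 and a single bond to C9. C9 is bonded to O3, O3 to C6, and C6 carries the methylthio group and a double bond to S7. Going across, S7-C1 forms and O3-C9 breaks. C6-O3 rises to a double bond and S7-C6 drops to a single bond, while C9-C4 rises to a double bond and C4-C1 drops to a single bond. The reacting atoms form a ring of six atoms, and on this path that ring is a boat.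

What should all this mean for the saddle point? The forecaster reasoned that a strongly exothermic shift should have a transition state resembling the reactant. It expected the breaking carbon-oxygen bond to be only modestly stretched and the forming carbon-sulfur bond to be still long. The forecaster thought that the methylthio group should make S7 more nucleophilic and help the forming bond. The forecaster reasoned that the para-methoxyphenyl group should change the barrier only slightly. It judged that a boat should cost more than a chair. The forecaster concluded that the transition state would be early, and it guessed a value for the barrier and a length for each of the two bonds.

Now the calculation. Does a saddle point link the two ends? The structure found has a single imaginary frequency of 397i cm-1, and along the path the bonds change in one stage.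

Energies need a stated footing. The level is ωB97M-V/def2-TZVP//B3LYP-D3(BJ)/def2-SVP in the gas phase and the energies are given in free energy (low modes after Grimme, 1 atm), unless something else is named; a barrier is counted from the reactant at its lowest located minimum. What separates the two ends in energy? The calculation gives a reaction energy of -15.7 kcal/mol in free energy (low modes after Grimme, 1 atm) between the separate, relaxed molecules of the two sides at ωB97M-V/def2-TZVP//B3LYP-D3(BJ)/def2-SVP in the gas phase. And how high is the climb? It comes out as a 29.0 kcal/mol barrier in free energy (low modes after Grimme, 1 atm) above the reactant at its lowest located minimum at ωB97M-V/def2-TZVP//B3LYP-D3(BJ)/def2-SVP in the gas phase. The blind forecast of 29.0 kcal/mol for the barrier in free energy (low modes after Grimme, 1 atm) above the reactant at its lowest located minimum at ωB97M-V/def2-TZVP//B3LYP-D3(BJ)/def2-SVP in the gas phase was exactly right, which counts as a hit.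

How stretched is the breaking bond? The optimised structures have O3-C9 measuring 1.44 Å at the reactant end of the path and O3-C9 measuring 1.92 Å at the transition state. The forecast of 1.95 Å for O3-C9 was 0.03 Å too long, which counts as a hit.

And how long is the forming bond? The path holds S7-C1 measuring 1.84 Å at the product end of the path and S7-C1 measuring 2.57 Å at the transition state. The forecast of 2.55 Å for S7-C1 was 0.02 Å too short, which counts as a hit.

Lengths are one measure, and a second is needed for the look of the saddle point. By bond order is meant the Wiberg bond order in the IAO basis, by charge the IAO charge, at B3LYP-D3(BJ)/def2-SVP. The saddle point has a bond order of 0.41 for O3-C9 at the transition state and a bond order of 0.31 for S7-C1. The drawn double bonds are in motion as well, with a bond order of 1.49 for C4-C1 and a bond order of 1.32 for C9-C4. On the thiocarbonyl side stand a bond order of 1.38 for S7-C6 and a bond order of 1.43 for C6-O3.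

What does the motion across the saddle point involve? O3-C9 makes up 74% of the stretching of the two forming and breaking bonds in the imaginary mode, and S7-C1 makes up 26% of the stretching of the two forming and breaking bonds in the imaginary mode.

Does charge move on the two ends of the ring? The oxygen goes from O3 with a charge of -0.30 e at the reactant end of the path to O3 with a charge of -0.39 e at the transition state. The carbon end goes from C1 with a charge of -0.29 e at the reactant end of the path to C1 with a charge of -0.19 e at the transition state.

How far has each bond come? O3-C9 stands at 54% of its change in bond order, and S7-C1 stands at 32% of its change in bond order. At the transition state, S7-C1 is less advanced than O3-C9. The two forming and breaking bonds have made 43% of their change in bond order on average at the transition state, with a synchronicity of 0.74 at the transition state. The blind forecast that the transition state would be early does not hold: this is a central transition state.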